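`COc1ccc([C:1]#[N+:3][CH2-:9])cc1.C[Se][CH:7]=[CH2:2]`

The bonds that have to be made are C1-C2 and C9-C7, and no bond has to be broken outright, in the reaction as drawn: `COc1ccc([C:1]#[N+:3][CH2-:9])cc1.C[Se][CH:7]=[CH2:2]>>COc1ccc([C:1]2=[N:3][CH2:9][C@H:7]([Se]C)[CH2:2]2)cc1`. As drawn, from left to right, this step is a 1,3-dipolar cycloaddition of a nitrile ylide to an alkene.

The nitrile ylide has three reacting atoms in a row. C1 carries a benzene ring, and that ring has a methoxy group para to C1. C1 bears no hydrogen, and the ring is its only substituent. A triple bond ties C1 to N3, which carries the formal positive charge. Beyond N3 stands C9, a methylene end with two hydrogens and the formal negative charge, so the ylide is neutral overall. The alkene has two carbons. C2 is its unsubstituted methylene end. C7 carries one hydrogen and a selenium atom, and a methyl group completes the selenium.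

C1-C2 is a new bond between the aryl-bearing end of the ylide and the unsubstituted end of the alkene. C9-C7 is a new bond between the methylene end of the ylide and the selenium-bearing carbon of the alkene. C2-C7 drops to a single bond. The product, `COc1ccc([C:1]2=[N:3][CH2:9][C@H:7]([Se]C)[CH2:2]2)cc1`, has a new five-membered ring of four carbons and one nitrogen, with a carbon-nitrogen double bond in place of the triple bond and no formal charges. C1 keeps the aryl group in that ring, and C7 now bears the selenium group and one hydrogen as a stereocentre, drawn in one configuration.

On geometries from B3LYP-D3(BJ)/def2-SVP throughout: electronic energies in the gas phase, with barriers from the separated molecules. 4.3 kcal/mol at B3LYP-D3(BJ)/def2-SVP, 5.9 kcal/mol at B3LYP-D3(BJ)/def2-TZVP: this step's barrier moves by +1.6 kcal/mol between the two. Its class, 104 steps computed alike, has a median of +1.8 kcal/mol for that change, with eight of ten from +1.4 kcal/mol to +2.2 kcal/mol: this step lies inside that span. What to allow for on a next step of this class computed alike: 0.4 kcal/mol around the barrier at B3LYP-D3(BJ)/def2-SVP with the class's median added, as in eight of ten or more of these steps. This step's own sum, 6.1 kcal/mol, misses its barrier at B3LYP-D3(BJ)/def2-TZVP by 0.2 kcal/mol: within the allowance; taken as it is, the barrier at B3LYP-D3(BJ)/def2-SVP misses that at B3LYP-D3(BJ)/def2-TZVP by 1.6 kcal/mol; this step is itself among the 104 steps counted.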